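A phenyl ring and a methyl carbonate group stand on or next to the reacting atoms of this step: `COC(=O)O[C:6]1=[CH:9][C@H:5](c2ccccc2)[N:1]=[N:3][CH2:4]1>>COC(=O)O[C:6](/[CH:9]=[CH:5]\c1ccccc1)=[CH2:4].[N:1]#[N:3]`.

As drawn, from left to right, this step is a retro-Diels-Alder loss of dinitrogen from a 3,6-dihydropyridazine to a diene.

Which atoms carry these groups? C5 carries the phenyl ring and one hydrogen, and it is drawn as a stereocentre. C6 carries the carbonate group through an oxygen atom, and the far end of that group is a methoxy group. C9 carries one hydrogen, and C4 is a methylene carbon.

What is the molecule on the left? The reactant `COC(=O)O[C:6]1=[CH:9][C@H:5](c2ccccc2)[N:1]=[N:3][CH2:4]1` is a six-membered ring with two neighbouring nitrogen atoms. Its atoms run C6, C9, C5, N1, N3, C4 and back to C6, with double bonds at C6-C9 and N1-N3.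

What stands on the right? Two molecules do. One is the diene `[CH2:4]=[C:6](/[CH:9]=[CH:5]\c1ccccc1)OC(=O)OC`, an open chain of four carbon atoms in the sequence C4, C6, C9, C5. The methylene carbon C4 is one end of this chain and the phenyl-bearing C5 is the other. Across the C5-C9 double bond, the phenyl ring and C6 are drawn cis. The second molecule is dinitrogen, `[N:1]#[N:3]`, which holds N1 and N3.

Which bonds are gone? Two bonds break: C5-N1 and C4-N3. Neither nitrogen atom keeps a bond to carbon.

Which bonds are new? No pair of atoms is newly joined. C5-C9 rises to a double bond, and C6-C4 rises to a double bond. N3-N1 rises to a triple bond. C9-C6 drops to a single bond.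

All energies are electronic energies in the gas phase; by reaction energy is meant the difference between the separate, relaxed molecules of the two sides; the two levels differ in how the energy is computed, not in the structures: the geometries are those of B3LYP-D3(BJ)/def2-SVP.

This step's reaction energy is -35.1 kcal/mol at B3LYP/def2-SVP and -32.3 kcal/mol at B3LYP-D3(BJ)/def2-SVP: a shift of +2.8 kcal/mol.

In this class, with 345 steps counted, the median shift is +3.9 kcal/mol and eight of ten fall between +3.3 kcal/mol and +5.6 kcal/mol; this step is among those counted and lies under that span.

As to a further step of the class, the estimate of the reaction energy at B3LYP-D3(BJ)/def2-SVP is the value at B3LYP/def2-SVP plus 3.9 kcal/mol, usually to within 1.7 kcal/mol, as far as that span reaches from the median; such a margin covers the move from one level to the other and says nothing of the error left at the second.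

For this step the rule yields -35.1 kcal/mol plus 3.9 kcal/mol, that is -31.2 kcal/mol; the value computed at B3LYP-D3(BJ)/def2-SVP is -32.3 kcal/mol, a gap of 1.1 kcal/mol, inside the margin; since the margin is the span's longer side, a step beyond the end nearer the median can still lie inside it.

How often such an estimate holds was counted on some computed cases of the class; for further cases it may hold less often.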